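In `CC(C)[C:2]#[N+:4][O-:1].CS[C:6]#[CH:3]>>CS[c:6]1[o:1][n:4][c:2](C(C)C)[cH:3]1` two bonds have to be made, C2-C3 and O1-C6. C2-N4 and C3-C6 are drawn as triple bonds in the reactants, and both stand in the ring of the product, as does N4-O1. The product carries the isopropyl group on C2 and the methylsulfanyl group on C6, and C3 keeps its hydrogen. As drawn, from left to right, this step is a 1,3-dipolar cycloaddition of a nitrile oxide to an alkyne.

How high is the climb to the saddle point of this step? And which number deserves the name of barrier, when one saddle point can be quoted in several kinds of energy and at several levels of theory?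

Unless something else is named, barriers are counted from the separated molecules and given in electronic energy, in the gas phase, at ωB97M-V/def2-TZVP//B3LYP-D3(BJ)/def2-SVP. For this saddle point the calculation arrives at a 14.8 kcal/mol barrier in electronic energy above the separated molecules at ωB97M-V/def2-TZVP//B3LYP-D3(BJ)/def2-SVP in the gas phase. That is the bare electronic figure, and the other kinds of energy start from it. Zero-point vibration comes in next, which leaves a 15.1 kcal/mol barrier in electronic energy with zero-point energy above the separated molecules at ωB97M-V/def2-TZVP//B3LYP-D3(BJ)/def2-SVP in the gas phase. The next kind brings a 14.9 kcal/mol barrier in enthalpy above the separated molecules at ωB97M-V/def2-TZVP//B3LYP-D3(BJ)/def2-SVP in the gas phase. The activation quantity that enters a rate constant is the reversible work of bringing the starting molecules to the saddle point at a stated temperature and standard state. Here the harmonic treatment yields a 26.7 kcal/mol barrier in free energy (harmonic, 1 atm) above the separated molecules at ωB97M-V/def2-TZVP//B3LYP-D3(BJ)/def2-SVP in the gas phase. A different treatment of the low modes yields a 27.8 kcal/mol barrier in free energy (low modes after Grimme, 1 atm) above the separated molecules at ωB97M-V/def2-TZVP//B3LYP-D3(BJ)/def2-SVP in the gas phase. A change of standard state, with the harmonic modes kept, yields a 24.8 kcal/mol barrier in free energy (harmonic, 1 M) above the separated molecules at ωB97M-V/def2-TZVP//B3LYP-D3(BJ)/def2-SVP in the gas phase. Both changes at once yield a 25.9 kcal/mol barrier in free energy (low modes after Grimme, 1 M) above the separated molecules at ωB97M-V/def2-TZVP//B3LYP-D3(BJ)/def2-SVP in the gas phase. The same comparison exists for the optimisation's own energies, where the barrier, counted from the separated molecules, rises by 11.9 kcal/mol when free energy (harmonic, 1 atm) takes the place of electronic energy at B3LYP-D3(BJ)/def2-SVP in the gas phase.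

Now the kind of energy stays fixed and the method changes. One set of structures, the saddle point and the minima on both sides as optimised at B3LYP-D3(BJ)/def2-SVP, gives a barrier in electronic energy above the separated molecules in the gas phase of 7.9 kcal/mol at B3LYP-D3(BJ)/def2-SVP, 10.6 kcal/mol at B3LYP-D3(BJ)/def2-TZVP, 10.4 kcal/mol at PBE0-D3(BJ)/def2-TZVP, 15.7 kcal/mol at ωB97X-D/def2-TZVP and 14.8 kcal/mol at ωB97M-V/def2-TZVP. Each figure can be set against the first of that series. Taken in turn, going from B3LYP-D3(BJ)/def2-SVP to B3LYP-D3(BJ)/def2-TZVP//B3LYP-D3(BJ)/def2-SVP, in electronic energy in the gas phase, raises the barrier, counted from the separated molecules, by 2.7 kcal/mol. In the same way, going from B3LYP-D3(BJ)/def2-SVP to PBE0-D3(BJ)/def2-TZVP//B3LYP-D3(BJ)/def2-SVP, in electronic energy in the gas phase, raises the barrier, counted from the separated molecules, by 2.5 kcal/mol. And for the last of these shifts, going from B3LYP-D3(BJ)/def2-SVP to ωB97X-D/def2-TZVP//B3LYP-D3(BJ)/def2-SVP, in electronic energy in the gas phase, raises the barrier, counted from the separated molecules, by 7.8 kcal/mol.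

The path ends at the product, and two figures describe that end. The step has a reaction energy that comes to -73.4 kcal/mol in electronic energy between the minima at the two ends of the path at B3LYP-D3(BJ)/def2-SVP in the gas phase. It also has a reaction energy that comes to -78.0 kcal/mol in electronic energy between the minima at the two ends of the path at ωB97M-V/def2-TZVP//B3LYP-D3(BJ)/def2-SVP in the gas phase.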